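Question: for the addition of `CC(=O)C=[N+]=[N-]` to `C=C(C)CO`, follow the reaction along its computed path and say where the transition state lies, what its barrier is, and in what order the two new bonds are made.

Start with what the drawn structures show. In `CC(=O)[CH:1]=[N+:9]=[N-:6]` the carbon C1 carries one hydrogen and an acetyl group, and it is bonded to N9, which bears the formal positive charge. N9 is bonded in turn to the terminal nitrogen N6, which bears the formal negative charge. In `C[C:4](CO)=[CH2:3]` the alkene carbon C4 carries a methyl group and a hydroxymethyl group, while its neighbour C3 is an unsubstituted methylene end. The product `CC(=O)[C@@H:1]1[N:9]=[N:6][CH2:3][C@@:4]1(C)CO` is a ring of five members made of C1, N9, N6, C3 and C4. To reach it, C1-C4 forms and N6-C3 forms. In the drawing, C1-N9 drops to a single bond and C4-C3 drops to a single bond, and both formal charges are gone. C1 and C4 become stereocentres in the product, and C4 ends up with four carbon neighbours.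

The reacting atoms form a ring of five atoms at the transition state, with the acetyl carbonyl group in the s-trans arrangement relative to the C1-N9 bond. Three things remain open. Where on the path does the transition state come? How high is it? Are the two new bonds made one after the other or side by side?

Two conventions are needed for the walk along the path. For the energies, the level is B3LYP-D3(BJ)/def2-SVP in the gas phase and the energies are given in electronic energy, unless something else is named; a barrier is counted from the complex of the two partners. For the bonds, bond orders are Wiberg bond orders in the IAO basis.

Begin at the reactant end and look at the two gaps that have to close, from C1 to C4 and from N6 to C3. In the calculation, 4% into the stretch of the path in which the bonds change, the electronic energy at B3LYP-D3(BJ)/def2-SVP in the gas phase stands at 15.4 kcal/mol above the complex of the two partners; C1-C4 is 2.67 Å long (bond order 0.05), N6-C3 is 2.53 Å long (0.07).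

Next look for the top of the profile. On its position, the transition state comes at 43% of the stretch of the path in which the bonds change. The height of the saddle point comes out as a 25.8 kcal/mol barrier in electronic energy above the complex of the two partners at B3LYP-D3(BJ)/def2-SVP in the gas phase. A single-point energy on the same geometry gives a 27.9 kcal/mol barrier in electronic energy above the complex of the two partners at ωB97M-V/def2-TZVP//B3LYP-D3(BJ)/def2-SVP in the gas phase.

Now go to the product end and look at the same two contacts again, which by then are ring bonds. The computed path shows that 97% into the stretch of the path in which the bonds change, the electronic energy at B3LYP-D3(BJ)/def2-SVP in the gas phase stands at 5.5 kcal/mol below the complex of the two partners; C1-C4 is 1.69 Å long (bond order 0.88), N6-C3 is 1.60 Å long (0.93).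

There remains the question of sequence between the carbon-carbon and the nitrogen-carbon bond. Here the computed bond orders decide: along the path N6-C3 and C1-C4 change together.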